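`C1CC[CH:9]=[N+:1]([O-:3])C1.C[C:4]#[C:7]CO`

The ring in which the bonds change has five atoms, O3, N1, C9, C7 and C4, and in `C1CC[CH:9]=[N+:1]([O-:3])C1.C[C:4]#[C:7]CO>>C[C:4]1=[C:7](CO)[C@H:9]2CCCC[N:1]2[O:3]1` three of them come from one molecule and two from the other. The first molecule is a six-membered ring of one nitrogen and five carbons. Inside that ring N1 is double-bonded to C9, and outside it N1 carries O3. N1 bears a formal positive charge and O3 a formal negative one. C9 has one hydrogen and a ring methylene group beside it, and a ring methylene group is the other carbon neighbour of N1. The other molecule is an open chain of four carbons with a triple bond between C4 and C7. A methyl group sits on C4 and a hydroxymethyl group on C7. Two new bonds form: C9-C7 joins the ring carbon to the hydroxymethyl end of the triple bond, and O3-C4 joins the oxygen to the methyl end. C9-N1 drops to a single bond and C7-C4 drops to a double bond, and N1 and O3 end with no formal charge. The product has a new five-membered ring of one oxygen, one nitrogen and three carbons. The two rings of the product share C9-N1, and C9, now with four different neighbours, is a stereocentre.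

The numbers of 57 reactions of our own computing, each, as drawn, a 1,3-dipolar cycloaddition of a nitrone to an alkyne, stand together on a card (a summary in numbers, counted over reactions of one class) of this reaction's class; they all pair a nitrone with a disubstituted alkyne. At ωB97M-V/def2-TZVP//B3LYP-D3(BJ)/def2-SVP in the gas phase, all energies are electronic; a barrier counts from the separated molecules. The card's barriers have a median of 12.0 kcal/mol; eight of ten lie between 6.5 kcal/mol and 14.5 kcal/mol. As an estimate for a member left out, the median of the others has a mean absolute error of 2.3 kcal/mol; for 61% of the members it lies within two kcal/mol. This reaction's own estimate, made without it, is 11.9 kcal/mol. Calculated, this reaction's barrier is 12.4 kcal/mol. Among the card's barriers this one lies inside the span that holds eight of ten. By 0.5 kcal/mol the estimate is too low: a miss smaller than the card's mean error, 2.3 kcal/mol. At the saddle point, the card has C9-C7 between 2.07 Å and 2.28 Å in eight of ten reactions and estimates 2.20 Å; calculated: 2.18 Å; the card has O3-C4 between 2.02 Å and 2.32 Å in eight of ten reactions and estimates 2.12 Å; calculated: 2.06 Å.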